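In `C[C:7]1(C)[CH2:1][O:3][C@@H:4]1C>>C[CH:4]=[O:3].C[C:7](C)=[CH2:1]`, two methyl groups sit on C7, one methyl group and one hydrogen sit on C4, and C1 is a methylene carbon with no further group. In this step a carbon-carbon bond breaks, a carbon-oxygen bond breaks, a carbon-carbon single bond becomes a double bond and a carbon-oxygen single bond becomes a double bond; the steps of its class, steps that start from one molecule, taken from two public data sets and computed anew, all share this pattern of bonds between the same elements. Membership goes by the changing bonds and by which of them share an atom, not by what else the molecule bears; the largest member has 9 non-hydrogen atoms. The reactant `C[C@H:4]1[O:3][CH2:1][C:7]1(C)C` is an oxetane, a saturated four-membered ring of one oxygen atom and three carbon atoms. In this ring O3 is bonded to C1 and C4, and C7 is bonded to the same two carbons. C7 is a quaternary carbon, with four carbon neighbours, and C4 is a stereocentre as drawn. All three species are drawn neutral, and one molecule gives two. C4-C7 breaks between the two methyl-bearing ring carbons, and O3-C1 breaks between the oxygen and the methylene carbon; these two bonds share no atom. C1-C7 rises to a double bond, and C4-O3 rises to a double bond. The products are acetaldehyde `C[CH:4]=[O:3]`, in which C4 is a carbonyl carbon and O3 its carbonyl oxygen, and isobutene `[CH2:1]=[C:7](C)C`, in which C7 and C1 are the two alkene carbons and C1 is a terminal methylene end. C4 is no longer a stereocentre. Both barriers count from the minimum at the reactant end of the path, at B3LYP-D3(BJ)/def2-SVP, with geometries and harmonic frequencies of that level, as an ideal gas at 298.15 K and 1 atm; in this class one molecule passes through the saddle point. From electronic to Gibbs free energy a barrier adds three changes: zero-point energy, thermal enthalpy, and entropy times minus the temperature. This step has an electronic barrier of 64.4 kcal/mol; in free energy it stands at 60.0 kcal/mol: a correction of -4.4 kcal/mol. One molecule keeps its translation and nearly all its rotation: the entropy term alone comes to -1.1 kcal/mol. -3.5 kcal/mol is the median correction over 90 of the class's steps, and -4.6 kcal/mol to -2.7 kcal/mol holds four in five of them; the step told here lies inside that range. With only the electronic barrier of a further step in hand: take off 3.5 kcal/mol, keep 1.1 kcal/mol as margin; at least four of five counted steps lay inside. For this step the median correction gives 60.9 kcal/mol, the computed barrier 60.0 kcal/mol: a gap of 0.9 kcal/mol, inside the margin.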